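We read the bonds off the board, `c1ccc([C:5]#[N+:9][S-:6])cc1.C1CC([CH:8]=[CH2:2])C1>>c1ccc([C:5]2=[N:9][S:6][C@@H:8](C3CCC3)[CH2:2]2)cc1`: C5-C2 and S6-C8 have to form, C2-C8 drops to a single bond, and C5-N9 goes from the triple bond drawn on the left to the double bond drawn on the right. C5 carries the phenyl ring, N9 sits between C5 and S6 in `[S-:6][N+:9]#[C:5]c1ccccc1`, and the new bonds tie C5 to C2 and S6 to C8. The product `c1ccc(C2=NS[C@@H](C3CCC3)C2)cc1` carries a five-membered ring.

Now the one change. In `[CH2:2]=[CH:8]C1CCC1` a cyclobutyl group stands on C8, and in `[CH2:2]=[CH:8]C(=O)N(C)C` a dimethylcarbamoyl group stands on C8; C2 is a bare methylene end in both. The varied group sits directly on an atom that takes a new bond, and one atom away from C2, the carbon that takes the other. What does this change do to the barrier? How do S6-C8 and C5-C2 compare between the two transition states, and what charges sit on the reacting atoms?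

For the energies, here the level is ωB97M-V/def2-TZVP//B3LYP-D3(BJ)/def2-SVP in the gas phase, energies are told in electronic energy and a barrier is measured from the separated molecules, save where something else is named. In the calculation, going from the dimethylcarbamoyl member to the cyclobutyl member raises the barrier in electronic energy above the separated molecules at ωB97M-V/def2-TZVP//B3LYP-D3(BJ)/def2-SVP in the gas phase by 3.4 kcal/mol, from 4.7 kcal/mol to 8.1 kcal/mol.

Now we look at each saddle point; there the bond orders are of Wiberg's kind, in the IAO basis and the charges are IAO charges, at B3LYP-D3(BJ)/def2-SVP. We start where the group stands, at S6-C8: the two members are about the same in the S6-C8 distance and the charge on C5, all at the transition state. Next comes the other new bond, C5-C2: the dimethylcarbamoyl member has C5-C2 at 2.23 Å at the transition state of the dimethylcarbamoyl member, and the cyclobutyl member has C5-C2 at 2.26 Å at the transition state of the cyclobutyl member. How far has the step come at the saddle point? The transition state is early in both members.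

Now the charges, member against member, beginning at the atom that bears the group: the charge on C8 at the transition state of the cyclobutyl member, -0.11 e, is more positive than that at the transition state of the dimethylcarbamoyl member, -0.18 e. Then the sulfur end of the new bond: the charge on S6 at the transition state of the dimethylcarbamoyl member, 0.04 e, is more positive than that at the transition state of the cyclobutyl member, 0.01 e. And the methylene end: the charge on C2 at the transition state of the dimethylcarbamoyl member, -0.28 e, is more positive than that at the transition state of the cyclobutyl member, -0.32 e.

Where does the step end? As computed, the reaction energy in electronic energy between the separate, relaxed molecules of the two sides at ωB97M-V/def2-TZVP//B3LYP-D3(BJ)/def2-SVP in the gas phase for the dimethylcarbamoyl member, -53.7 kcal/mol, and that for the cyclobutyl member, -53.9 kcal/mol, are about the same.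

Does the charge on C2 at the transition state go along with the barrier in this pair?

In this pair the lower barrier in electronic energy above the separated molecules at ωB97M-V/def2-TZVP//B3LYP-D3(BJ)/def2-SVP in the gas phase goes with the less negative charge on C2 at the transition state.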